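`N#CC[N:8]=[N+:9]=[N-:5].CN(C)/[CH:2]=[CH:7]/C#N`

Student: How do this azide and this alkene become one ring, and what happens along the way?

Tutor: Two bonds have to be made, N8-C2 and N5-C7, as the labels in `N#CC[N:8]=[N+:9]=[N-:5].CN(C)/[CH:2]=[CH:7]/C#N>>CN(C)[C@@H:2]1[N:8](CC#N)[N:9]=[N:5][C@H:7]1C#N` show. No bond has to be broken outright. C2-C7 drops to a single bond, and N8-N9 drops to a single bond as well. As drawn, from left to right, this step is a 1,3-dipolar cycloaddition of an azide to an alkene.

On the left stands the azide `N#CC[N:8]=[N+:9]=[N-:5]`. Its three nitrogens form the chain N8, N9, N5, with a formal plus on N9 and a formal minus on N5, and N8 carries a methylene group that bears a cyano group. Its partner `CN(C)/[CH:2]=[CH:7]/C#N` has the carbon-carbon double bond C2-C7. C2 bears the dimethylamino group and C7 bears a cyano group. Read across the two molecules, N8 has to bond to C2 and N5 to C7, so the dimethylamino end of the double bond ends up next to N8 and the cyano end next to N5. The product `CN(C)[C@H:2]1[C@H:7](C#N)[N:5]=[N:9][N:8]1CC#N` holds a five-membered ring. Going round it we pass C2, N8, N9, N5 and C7, with N9-N5 drawn as a double bond.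

That leaves open what the path does between these structures, and two conventions come in here. Unless something else is named, barriers are counted from the complex of the two partners and given in electronic energy, in the gas phase, at B3LYP-D3(BJ)/def2-SVP. The bond orders are of Wiberg's kind, in the IAO basis.

Now follow the path from the reactant end. Take the atom pairs N8 with C2 and N5 with C7 in the calculated path: 1% into the stretch of the path in which the bonds change, the electronic energy at B3LYP-D3(BJ)/def2-SVP in the gas phase stands at 9.2 kcal/mol above the complex of the two partners; N8-C2 is 2.67 Å long (bond order 0.04), N5-C7 is 2.52 Å long (0.07). Along the path the bonds change in one stage.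

Where on the path does the transition state lie? The transition state is reached at 37% of the stretch of the path in which the bonds change. What do N8-C2 and N5-C7 look like at that place? In the calculation, 37% into the stretch of the path in which the bonds change, the electronic energy at B3LYP-D3(BJ)/def2-SVP in the gas phase stands at 17.6 kcal/mol above the complex of the two partners; N8-C2 is 2.37 Å long (bond order 0.19), N5-C7 is 1.95 Å long (0.49).

How high is that climb? The calculation gives a barrier that comes to 17.6 kcal/mol in electronic energy above the complex of the two partners at B3LYP-D3(BJ)/def2-SVP in the gas phase. Beside it stands a barrier that comes to 21.7 kcal/mol in electronic energy above the complex of the two partners at ωB97M-V/def2-TZVP//B3LYP-D3(BJ)/def2-SVP in the gas phase.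

Do the two new bonds change together or one after the other? Along the path N5-C7 changes before N8-C2. At which point of the stretch does each bond reach the midpoint of its change? N5-C7 reaches half of its change at 36% of the stretch of the path in which the bonds change. Likewise, N8-C2 reaches half of its change at 70% of that stretch. And how far have the two forming bonds come at the transition state? The two forming bonds have made 36% of their change in bond order at the transition state, on average: by that measure (under 40% early, over 60% late) it is early; where it lies on the way, in per cent of the stretch, is another measure.

Look again at N8-C2 and N5-C7 in the calculated path: 98% into the stretch of the path in which the bonds change, the electronic energy at B3LYP-D3(BJ)/def2-SVP in the gas phase stands at 1.4 kcal/mol below the complex of the two partners; N8-C2 is 1.63 Å long (bond order 0.79), N5-C7 is 1.50 Å long (0.95). The point at 98% of that stretch is not the path's end: its energy stands 5.6 kcal/mol above the minimum at the product end of the path. The calculated step has a reaction energy of -7.0 kcal/mol in electronic energy between the minima at the two ends of the path at B3LYP-D3(BJ)/def2-SVP in the gas phase.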